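In `C[BH-:9](C)[N+:3](C)=[CH2:6]>>C[B:9](C)[N:3](C)[CH3:6]` one bond has to be made, H9-C6, and one has to be broken, B9-H9: H9 moves from boron atom B9 to carbon atom C6, and C6-N3 drops to a single bond. The reactant is one molecule in which a single bond joins B9 and N3, with a negative formal charge drawn on B9 and a positive one on N3. B9 bears two methyl groups besides H9. N3 bears one methyl group and is double-bonded to C6, a methylene end that carries two hydrogens and no other group. B9 and C6 are both attached to N3 and have no bond to each other, and H9 travels between these two end atoms. In the product C6 is a methyl group on N3 that holds the former H9 as its third hydrogen, B9 has three neighbours and no hydrogen, and neither B9 nor N3 bears a formal charge.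

The numbers of 57 reactions of our own computing, each, as drawn, a hydride shift from boron to carbon in the Lewis adduct of a borane and an imine, stand together on a card (a summary in numbers, counted over reactions of one class) of this reaction's class; they all start from the adduct of borane, dimethylborane, or another borane with a hydrogen on boron, and the N-methylimine of cyclobutanone, an imine of formaldehyde, an imine of acetone, or an N-methyl ketimine with two identical carbon groups on the imine carbon, and have their barrier counted from that adduct, not from the free reactants. The level is ωB97M-V/def2-TZVP//B3LYP-D3(BJ)/def2-SVP in the gas phase, the energies are electronic, and a barrier counts from the minimum at the reactant end of the path. With 25.1 kcal/mol as their median, eight of ten of the card's barriers fall between 20.9 kcal/mol and 28.8 kcal/mol. The card's test on itself: each member is left out in turn and given the median of the others; the mean absolute error is 2.6 kcal/mol, and 49% of the estimates lie within two kcal/mol. This reaction's own estimate, made without it, is 25.0 kcal/mol. This reaction's barrier from the calculation itself is 27.1 kcal/mol. Against the card's middle eight tenths this barrier lies inside the span. By 2.1 kcal/mol the estimate is too low: a miss about as large as the card's mean error, 2.6 kcal/mol. At the saddle point, for H9-C6 eight of ten of the card's reactions have 1.88 Å to 1.99 Å, the card estimates 1.93 Å, and the calculation gives 1.92 Å; for B9-H9 eight of ten of the card's reactions have 1.25 Å to 1.27 Å, the card estimates 1.26 Å, and the calculation gives 1.27 Å.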